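`COC(=O)c1ccc([C@:5]2(C(F)(F)F)[CH2:4][C:2](=O)[O:8]2)cc1`

Two groups sit on the ring carbon C5 of the beta-lactone on the left, a trifluoromethyl group and a benzene ring that carries a methyl ester at the position para to C5, and the reaction as drawn is `COC(=O)c1ccc([C@:5]2(C(F)(F)F)[CH2:4][C:2](=O)[O:8]2)cc1>>COC(=O)c1ccc([C:5](C(F)(F)F)=[O:8])cc1.O=[C:2]=[CH2:4]`. As drawn, from left to right, this step is a [2+2] cycloreversion of a beta-lactone to a ketene and a carbonyl compound.

The reactant `COC(=O)c1ccc([C@:5]2(C(F)(F)F)[CH2:4][C:2](=O)[O:8]2)cc1` contains a four-membered ring, made up of one oxygen and three carbons. Going round the ring of the lactone, C5 is joined to C4, C4 to C2, C2 to O8, and O8 back to C5. C5 is a fully substituted carbon and the one stereocentre of the molecule. Beyond its two ring bonds, it carries the trifluoromethyl group and the benzene ring. Its neighbour C4 is a methylene carbon with two hydrogens and no other group. C2 is the carbonyl carbon of the lactone, and its carbonyl oxygen stands outside the ring. O8 carries nothing outside the ring. The methyl ester is attached to none of these atoms: it stands at the far side of the benzene ring and passes unchanged into the product.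

Two bonds of the ring break: C4-C5 breaks and O8-C2 breaks. These two lie on opposite sides of the ring and share no atom. The other two ring bonds remain, and each gains in order: C4-C2 rises to a double bond, and C5-O8 rises to a double bond. No new connection arises between atoms that were apart in the reactant, and one molecule becomes two. The first is the ketone `COC(=O)c1ccc([C:5](=[O:8])C(F)(F)F)cc1`, in which C5 keeps the trifluoromethyl group and the benzene ring, with O8 now its carbonyl oxygen; C5 is no longer a stereocentre there. The second is the ketene `[CH2:4]=[C:2]=O`, which holds C4 as its methylene end and C2 as its central carbon, with the carbonyl oxygen of the lactone still on C2.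

A path was followed from the saddle point down to both ends. How far have C4-C5 and O8-C2 come at that saddle point, and where does this step stand among its like?

A bond's progress is the share made of its change in Wiberg bond order from end to end of the path; the energies, electronic, in the gas phase, at B3LYP-D3(BJ)/def2-SVP, count from the minimum at the reactant end of the path. The barrier comes to 53.1 kcal/mol, the reaction energy to +25.4 kcal/mol. At the saddle point C4-C5 measures 2.19 Å (bond order 0.36) and O8-C2 measures 1.85 Å (bond order 0.39). There the two breaking bonds have come 63% of their way on the mean; in its class, 143 steps computed alike, the median is 62% and eight of ten lie between 55% and 68%: this step lies inside that span. These steps split at their median reaction energy, +25.4 kcal/mol: the less uphill half has its saddle points at a median of 57%, the other half at 65%: in this class the bonds have come less far at the saddle points of the less uphill steps; this step is of the less uphill half. Its class beside two others computed alike, in the order of their median reaction energies; each gives that median and the median of how far the bonds have come at the saddle points: 145 steps of the kind a 1,3-dipolar cycloaddition of an azide to an alkyne: -66.6 kcal/mol, 22%; 165 steps of the kind a hetero-Diels-Alder reaction of a heterodiene with an alkene: -29.0 kcal/mol, 35%; this step's own class, 143 steps: +25.4 kcal/mol, 62%.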